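In the reactant, an isopropyl group and a methylene carbon sit on the terminal carbon of a ketenimine, and an aldehyde carbon sits next to that methylene: `CC(C)[C:2](=[C:6]=N)[CH2:5][CH:8]=O>>[H]/N=[C:6](/[CH:8]=O)[C:2](C(C)C)=[CH2:5]`. The steps classed with this one are steps that start from one molecule, taken from two public data sets and computed anew; they share one pattern of bonds with it: a carbon-carbon bond forms, a carbon-carbon bond breaks, a carbon-carbon single bond becomes a double bond and a carbon-carbon double bond becomes a single bond. The class takes in which changing bonds share an atom and leaves out all else in a structure; in size the members go up to 10 non-hydrogen atoms. The reactant is a ketenimine in which C2 is doubly bonded to C6, and C6 is doubly bonded to a nitrogen bearing one hydrogen. C6 carries no substituent, whereas C2 carries the isopropyl group and the methylene carbon C5. C5 is bonded to C8, the carbon of the formyl group, and this gives the molecule a short aldehyde side chain on C2. The four reacting atoms are all carbons: C2, C5, C8 and C6. C8-C5 breaks and C6-C8 forms in the same step, and the formyl group, bonded to C5 in the reactant, is bonded to C6 in the product. C2-C5 rises to a double bond, and C6-C2 drops to a single bond. At the saddle point the reacting atoms form a ring of four atoms. The product is an imine whose carbon, C6, now bears the formyl group, and its new double bond joins C2, which bears the isopropyl group, to C5, a terminal methylene group. One level throughout, B3LYP-D3(BJ)/def2-SVP, geometries and harmonic frequencies included; 298.15 K, an ideal gas at 1 atm; in this class one molecule passes through the saddle point; each barrier is taken from the minimum at the reactant end of the path. The Gibbs free energy of activation is the electronic barrier plus the changes in zero-point energy and thermal enthalpy, plus the entropy term, which is minus the temperature times the change in entropy. This step's barrier: 65.7 kcal/mol in electronic energy, 65.5 kcal/mol in free energy; the correction is -0.2 kcal/mol. Over 812 counted steps of the class: a median correction of -2.1 kcal/mol, -3.8 kcal/mol to -0.1 kcal/mol for four in five; this step's correction lies inside that range. The rule to carry over: electronic barrier less 2.1 kcal/mol gives the barrier in free energy, within 2.0 kcal/mol for at least four in five counted steps. Checked on this step itself: 63.6 kcal/mol from the rule, 65.5 kcal/mol from the calculation, a distance of 1.9 kcal/mol, inside the margin.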